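What does this step do to its atoms, and how high is its barrier?

Start from the drawing, and read the groups at the reacting atoms off it: `[CH:7]#[N+:8][NH-:6].CCOC(=O)/[CH:4]=[CH:5]/C>>CCOC(=O)[C@@H:4]1[CH:7]=[N:8][NH:6][C@H:5]1C`.

The step drawn here, read from left to right, is a 1,3-dipolar cycloaddition of a nitrile imine to an alkene.

The nitrile imine `[CH:7]#[N+:8][NH-:6]` is a chain of three atoms, C7, N8 and N6, and it carries two hydrogens and nothing else: C7 bears one at the carbon end, and N6 bears one at the nitrogen end. C7 is joined to N8 by a triple bond. N8 carries the positive formal charge, and N6 carries the negative one.

The alkene `CCOC(=O)/[CH:4]=[CH:5]/C` has its double bond between C4 and C5, drawn trans, with one hydrogen on each of these carbons. C4 also bears the ester group, attached through its carbonyl carbon, and the ester oxygen carries an ethyl group. C5 also bears a methyl group. The two ends of the alkene differ, with the ester group at one and the methyl group at the other. The two ends of the chain differ as well, with carbon at one and nitrogen at the other.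

Two bonds form in this step. C7-C4 is the new bond from the carbon end of the chain to the ester-bearing carbon, and N6-C5 is the new bond from the nitrogen end to the methyl-bearing carbon. C4-C5 drops to a single bond, and C7-N8 goes from triple to double as drawn. At the saddle point the reacting atoms form a ring of five atoms.

The product `CCOC(=O)[C@@H:4]1[CH:7]=[N:8][NH:6][C@H:5]1C` is a five-membered ring that carries no formal charges, and C4 and C5 are its two stereocentres.

Barriers from the complex of the two partners, in electronic energy, in the gas phase, on geometries optimised at B3LYP-D3(BJ)/def2-SVP.

The two molecules first bind to a complex that lies 9.5 kcal/mol below them at B3LYP-D3(BJ)/def2-SVP; from the separated molecules the saddle point stands at 1.8 kcal/mol: the barriers here count from the complex, where the climb starts.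

One caution: in a basis of this size each partner borrows the other's basis functions once the two are close, which lowers the complex and the transition state by a few kcal/mol against the separated molecules (basis-set superposition).

From B3LYP-D3(BJ)/def2-SVP to B3LYP-D3(BJ)/def2-TZVP this step's barrier goes from 11.3 kcal/mol to 11.6 kcal/mol: by +0.3 kcal/mol.

Eight of ten of the 285 steps of its class computed alike show a move between +0.1 kcal/mol and +1.5 kcal/mol, with a median of +0.7 kcal/mol: this step lies inside that span.

The barrier at B3LYP-D3(BJ)/def2-SVP with the class's median added came within 0.8 kcal/mol of the barrier at B3LYP-D3(BJ)/def2-TZVP in eight of ten or more of these steps: allow for as much on a next step of the class.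

For this step too the sum came within the allowance: 12.0 kcal/mol, 0.4 kcal/mol from its barrier at B3LYP-D3(BJ)/def2-TZVP; without the median added the miss is 0.3 kcal/mol; this step is one of the 285 steps counted.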